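`c1ccc([C:6]#[N+:5][S-:2])cc1.CO[C:9]#[CH:1]`

How high is the barrier of the step below, and how far does that number differ from one level of theory to another on a single set of optimised structures?

The carbon C6 carries a phenyl ring. Its neighbour N5 bears the formal positive charge, and S2, at the end of the chain, bears the formal negative charge. In the alkyne, C9 carries the methoxy group and C1 carries a hydrogen atom. The reaction as drawn is `c1ccc([C:6]#[N+:5][S-:2])cc1.CO[C:9]#[CH:1]>>CO[c:9]1[s:2][n:5][c:6](-c2ccccc2)[cH:1]1`. The step drawn here, read from left to right, is a 1,3-dipolar cycloaddition of a nitrile sulfide to an alkyne. Each end of the three-atom chain meets one end of the alkyne: C6-C1 forms and S2-C9 forms. These two new bonds close a five-membered ring of S2, N5, C6, C1 and C9. In the product, the phenyl ring is still on C6 and the methoxy group is still on C9.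

The saddle point and the minima on both sides were optimised at B3LYP-D3(BJ)/def2-SVP, and every other level is a single point on those geometries. What barrier does the step have at the level of its geometry? What do the other levels give for the same saddle point? And how far does each of those numbers lie from the first?

Unless something else is named, an energy here is an electronic energy at B3LYP-D3(BJ)/def2-SVP in the gas phase, and a barrier is counted from the separated molecules. For the step as drawn, the calculation finds a barrier of 8.0 kcal/mol in electronic energy above the separated molecules at B3LYP-D3(BJ)/def2-SVP in the gas phase. Three single points remain, and the first of them keeps the functional and changes the basis set. This one gives a barrier of 7.8 kcal/mol in electronic energy above the separated molecules at B3LYP-D3(BJ)/6-31G(d)//B3LYP-D3(BJ)/def2-SVP in the gas phase. Two other functionals come next, each with a basis set of its own. The second single point gives a barrier of 11.1 kcal/mol in electronic energy above the separated molecules at ωB97M-V/def2-TZVP//B3LYP-D3(BJ)/def2-SVP in the gas phase. The third comes out with a barrier of 13.3 kcal/mol in electronic energy above the separated molecules at ωB97X-D/6-311+G(d,p)//B3LYP-D3(BJ)/def2-SVP in the gas phase.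

Now the reaction energies, taken in the same sequence of levels. The step from the two reactants to the ring has a reaction energy of -86.4 kcal/mol in electronic energy between the separate, relaxed molecules of the two sides at B3LYP-D3(BJ)/def2-SVP in the gas phase. The first single point has a reaction energy of -87.5 kcal/mol in electronic energy between the separate, relaxed molecules of the two sides at B3LYP-D3(BJ)/6-31G(d)//B3LYP-D3(BJ)/def2-SVP in the gas phase. The second has a reaction energy of -93.1 kcal/mol in electronic energy between the separate, relaxed molecules of the two sides at ωB97M-V/def2-TZVP//B3LYP-D3(BJ)/def2-SVP in the gas phase. The third has a reaction energy of -88.3 kcal/mol in electronic energy between the separate, relaxed molecules of the two sides at ωB97X-D/6-311+G(d,p)//B3LYP-D3(BJ)/def2-SVP in the gas phase.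

That leaves the last question, each single point measured against the barrier of the geometry's own level. To begin with, set against B3LYP-D3(BJ)/def2-SVP, B3LYP-D3(BJ)/6-31G(d)//B3LYP-D3(BJ)/def2-SVP moves the barrier, counted from the separated molecules, by 0.2 kcal/mol, which counts as about the same, both in electronic energy in the gas phase. Next, set against B3LYP-D3(BJ)/def2-SVP, ωB97M-V/def2-TZVP//B3LYP-D3(BJ)/def2-SVP raises the barrier, counted from the separated molecules, by 3.2 kcal/mol, both in electronic energy in the gas phase. Finally, set against B3LYP-D3(BJ)/def2-SVP, ωB97X-D/6-311+G(d,p)//B3LYP-D3(BJ)/def2-SVP raises the barrier, counted from the separated molecules, by 5.3 kcal/mol, both in electronic energy in the gas phase.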